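How high is the barrier of this step, and how far does that number differ from level to level on the same optimised structures?

In the thiocarbonyl compound `C[C:4](c1ccc(OC(F)(F)F)cc1)=[S:8]`, C4 carries a methyl group and a benzene ring with a trifluoromethoxy group, and C4 is double-bonded to S8. In the diene `o1[cH:1][cH:9][cH:7][cH:2]1`, C1 and C2 are the two ring carbons next to the oxygen, each bearing one hydrogen, and C9 and C7 complete the ring between them. The reaction as drawn is `o1[cH:1][cH:9][cH:7][cH:2]1.C[C:4](c1ccc(OC(F)(F)F)cc1)=[S:8]>>C[C@:4]1(c2ccc(OC(F)(F)F)cc2)[C@H:1]2O[C@H:2]([CH:7]=[CH:9]2)[S:8]1`. Two bonds form, C1-C4 and C2-S8. C4-S8 drops to a single bond, as do C1-C9 and C7-C2, and C9-C7 rises to a double bond.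

As drawn, from left to right, this step is a hetero-Diels-Alder reaction of a diene with a thiocarbonyl compound.

The saddle point and the minima on both sides were optimised at B3LYP-D3(BJ)/def2-SVP, and at the saddle point the reacting atoms form an exo ring of six atoms. Every other level is a single point on those geometries. How high is the saddle point at the geometry's own level, what does each other level give, and what energy does each assign to the whole step?

Throughout, unless the sentence names something else, read every energy as electronic energy at B3LYP-D3(BJ)/def2-SVP in the gas phase and every barrier as measured from the separated molecules. Taking the functionals and basis sets in turn, level after level on the same structures (the saddle point and the minima on both sides, from B3LYP-D3(BJ)/def2-SVP), the barrier in electronic energy above the separated molecules in the gas phase reads 10.5 kcal/mol at B3LYP-D3(BJ)/def2-SVP, 20.9 kcal/mol at B3LYP/6-31G(d), 10.5 kcal/mol at B3LYP-D3(BJ)/6-31G(d), 14.4 kcal/mol at B3LYP-D3(BJ)/def2-TZVP, 6.4 kcal/mol at PBE0-D3(BJ)/def2-SVP and 12.5 kcal/mol at ωB97X-D/def2-SVP.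

Now the reaction energies. On the optimised structures, the calculation assigns the step a reaction energy that comes to -3.2 kcal/mol in electronic energy between the separate, relaxed molecules of the two sides at B3LYP-D3(BJ)/def2-SVP in the gas phase. The series continues with a reaction energy that comes to 6.4 kcal/mol in electronic energy between the separate, relaxed molecules of the two sides at B3LYP/6-31G(d)//B3LYP-D3(BJ)/def2-SVP in the gas phase. Next stands a reaction energy that comes to -4.0 kcal/mol in electronic energy between the separate, relaxed molecules of the two sides at B3LYP-D3(BJ)/6-31G(d)//B3LYP-D3(BJ)/def2-SVP in the gas phase. The step then carries a reaction energy that comes to 0.9 kcal/mol in electronic energy between the separate, relaxed molecules of the two sides at B3LYP-D3(BJ)/def2-TZVP//B3LYP-D3(BJ)/def2-SVP in the gas phase. After that comes a reaction energy that comes to -11.1 kcal/mol in electronic energy between the separate, relaxed molecules of the two sides at PBE0-D3(BJ)/def2-SVP//B3LYP-D3(BJ)/def2-SVP in the gas phase. The series closes with a reaction energy that comes to -7.2 kcal/mol in electronic energy between the separate, relaxed molecules of the two sides at ωB97X-D/def2-SVP//B3LYP-D3(BJ)/def2-SVP in the gas phase.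

What remains is each shift of the barrier against the geometry's own level, in the same order. To begin, set against B3LYP-D3(BJ)/def2-SVP, B3LYP/6-31G(d)//B3LYP-D3(BJ)/def2-SVP raises the barrier, counted from the separated molecules, by 10.4 kcal/mol; both barriers are in electronic energy in the gas phase. Then, set against B3LYP-D3(BJ)/def2-SVP, B3LYP-D3(BJ)/6-31G(d)//B3LYP-D3(BJ)/def2-SVP moves the barrier, counted from the separated molecules, by 0.0 kcal/mol: the two values count as about the same; both barriers are in electronic energy in the gas phase. Keeping that functional and turning to the triple-zeta basis set, set against B3LYP-D3(BJ)/def2-SVP, B3LYP-D3(BJ)/def2-TZVP//B3LYP-D3(BJ)/def2-SVP raises the barrier, counted from the separated molecules, by 3.9 kcal/mol; both barriers are in electronic energy in the gas phase. Next, set against B3LYP-D3(BJ)/def2-SVP, PBE0-D3(BJ)/def2-SVP//B3LYP-D3(BJ)/def2-SVP lowers the barrier, counted from the separated molecules, by 4.1 kcal/mol; both barriers are in electronic energy in the gas phase. Finally, set against B3LYP-D3(BJ)/def2-SVP, ωB97X-D/def2-SVP//B3LYP-D3(BJ)/def2-SVP raises the barrier, counted from the separated molecules, by 2.0 kcal/mol; both barriers are in electronic energy in the gas phase. Outside that comparison, ωB97M-V/def2-TZVP, which benchmarks usually find more accurate, gives this step a barrier of 12.9 kcal/mol and a reaction energy of -8.1 kcal/mol on the same geometries. In electronic energy the step is therefore downhill, not uphill.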